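Let us start with what the drawing gives us. On the left stands `C[c:8]1[n:6][n:9][cH:10][n:2][n:5]1`, a six-membered ring of two carbons and four nitrogens; C8 carries a methyl group and C10 carries a hydrogen. Beside it stands `COB(OC)[CH:3]=[CH2:1]`, where C3 carries the boron with its two methoxy groups and C1 is a methylene end. On the right we draw `COB(OC)[C@@H:3]1[C@@H:10]2[N:9]=[N:6][C@@:8](C)([N:5]=[N:2]2)[CH2:1]1`. Comparing the two sides, we see C8-C1 and C10-C3 as the two new bonds, so the methyl-bearing carbon meets the methylene end and the hydrogen-bearing ring carbon meets the boron-bearing carbon. C1-C3 drops to a single bond, and N5-N2 and N6-N9 each rise to a double bond.

As drawn, from left to right, this step is a Diels-Alder reaction of an azine with an alkene.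

So what do we mean when we ask for the barrier of this step? How high is it, counted from where, and how far does the number move when we change the method or the surroundings?

Before the first number we fix the convention: read every energy as electronic energy at ωB97M-V/def2-TZVP on geometries from B3LYP-D3(BJ)/def2-SVP in the gas phase unless the sentence names something else, and every barrier as measured from the separated molecules. For this saddle point the calculation gives a 10.3 kcal/mol barrier at ωB97M-V/def2-TZVP//B3LYP-D3(BJ)/def2-SVP in the gas phase, in electronic energy, above the separated molecules.

Now the zero itself. The reactant end of the path is a minimum of its own, the complex of the two partners, and we can start the count there. The same saddle point then carries a 17.5 kcal/mol barrier at ωB97M-V/def2-TZVP//B3LYP-D3(BJ)/def2-SVP in the gas phase, in electronic energy, above the complex of the two partners. We now compare the two zeros on the level used for the geometries. Counted from the complex of the two partners the barrier in electronic energy at B3LYP-D3(BJ)/def2-SVP in the gas phase is 10.9 kcal/mol higher than counted from the separated molecules. One caution: in a basis of this size each partner borrows the other's basis functions once the two are close, which lowers the complex and the transition state by a few kcal/mol against the separated molecules (basis-set superposition).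

We go back to the separated molecules as our zero and ask what the method does to the number, with the structures left untouched. On the geometries optimised at B3LYP-D3(BJ)/def2-SVP, the saddle point's and those of the minima on both sides, the barrier in electronic energy above the separated molecules in the gas phase comes to 5.9 kcal/mol at B3LYP-D3(BJ)/def2-SVP, 15.9 kcal/mol at B3LYP/6-31G(d), 10.0 kcal/mol at B3LYP-D3(BJ)/def2-TZVP, 9.0 kcal/mol at ωB97X-D/def2-SVP and 10.3 kcal/mol at ωB97M-V/def2-TZVP. We take the three shifts in turn. In electronic energy in the gas phase, the change from B3LYP-D3(BJ)/def2-SVP to B3LYP/6-31G(d)//B3LYP-D3(BJ)/def2-SVP raises the barrier, counted from the separated molecules, by 10.0 kcal/mol. Then, in electronic energy in the gas phase, the change from B3LYP-D3(BJ)/def2-SVP to B3LYP-D3(BJ)/def2-TZVP//B3LYP-D3(BJ)/def2-SVP raises the barrier, counted from the separated molecules, by 4.1 kcal/mol. Last, in electronic energy in the gas phase, the change from B3LYP-D3(BJ)/def2-SVP to ωB97X-D/def2-SVP//B3LYP-D3(BJ)/def2-SVP raises the barrier, counted from the separated molecules, by 3.1 kcal/mol.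

What remains on the board is the surrounding medium, in four settings. At B3LYP-D3(BJ)/def2-SVP, in electronic energy, a conductor-like polarizable continuum model of acetonitrile in place of the gas phase moves the barrier, counted from the separated molecules, by 0.2 kcal/mol, which counts as about the same, and at B3LYP-D3(BJ)/def2-SVP, in electronic energy, a conductor-like polarizable continuum model of toluene in place of the gas phase moves the barrier, counted from the separated molecules, by 0.0 kcal/mol, which counts as about the same. Then, at B3LYP-D3(BJ)/def2-SVP, in electronic energy, the SMD (solvation model based on density) continuum model of acetonitrile in place of the gas phase raises the barrier, counted from the separated molecules, by 1.1 kcal/mol, and at B3LYP-D3(BJ)/def2-SVP, in electronic energy, the SMD (solvation model based on density) continuum model of toluene in place of the gas phase raises the barrier, counted from the separated molecules, by 2.5 kcal/mol.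

Where does the step lead? The calculation finds a reaction energy of -11.9 kcal/mol at B3LYP-D3(BJ)/def2-SVP in the gas phase, in electronic energy, between the minima at the two ends of the path. The step carries a reaction energy of -18.5 kcal/mol at ωB97M-V/def2-TZVP//B3LYP-D3(BJ)/def2-SVP in the gas phase, in electronic energy, between the minima at the two ends of the path.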